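`Br[c:5]1[cH:2][cH:7]o[cH:3]1.N#C/[CH:8]=[CH:6]/C(F)(F)F`

Both reactions start from the same furan, `Br[c:5]1[cH:2][cH:7]o[cH:3]1`, with bromine on C5, a ring carbon next to C3. The partner is an alkene, C6=C8, and C8 carries a cyano group in both cases. The group on C6 is what differs: a trifluoromethyl group in `N#C/[CH:8]=[CH:6]/C(F)(F)F`, a methoxy group in `CO/[CH:6]=[CH:8]/C#N`. It stands directly on an atom that receives a new bond. Two bonds form, C3-C6 and C7-C8, and C2-C5 rises to a double bond, while C6-C8, C3-C5 and C2-C7 drop to single bonds. At the transition state the reacting atoms form a ring of six atoms, on the exo path in both members.

What should this one group do to the barrier? The forecaster reasoned that the barrier would depend mainly on how electron-poor the alkene is. It expected the trifluoromethyl and cyano groups to pull in the same direction. The forecaster thought the methoxy group would push electron density into the double bond. It also expected the oxygen lone pair to stabilize the isolated alkene through conjugation. The forecaster concluded that the trifluoromethyl member would have the lower barrier and named a figure for the gap.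

The level is ωB97M-V/def2-TZVP//B3LYP-D3(BJ)/def2-SVP in the gas phase and the energies are given in electronic energy, unless something else is named; a barrier is counted from the separated molecules. The blind forecast that the trifluoromethyl member would have the lower barrier holds: the barrier in electronic energy above the separated molecules at ωB97M-V/def2-TZVP//B3LYP-D3(BJ)/def2-SVP in the gas phase for the trifluoromethyl member, 15.7 kcal/mol, is lower than that for the methoxy member, 24.6 kcal/mol. On the size of the gap, the blind forecast of 4.0 kcal/mol for the gap by which the trifluoromethyl member would lie below the other, both barriers taken in electronic energy above the separated molecules at ωB97M-V/def2-TZVP//B3LYP-D3(BJ)/def2-SVP in the gas phase, came out 4.9 kcal/mol too small. Across the pair, the barrier in electronic energy above the separated molecules at ωB97M-V/def2-TZVP//B3LYP-D3(BJ)/def2-SVP in the gas phase of the methoxy member lies 8.9 kcal/mol above that of the trifluoromethyl member.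

What does each transition state look like? The varied group stands on C6, and the bond to ask about is C3-C6. C3-C6 at the transition state of the trifluoromethyl member, 2.00 Å, is shorter than that bond at the transition state of the methoxy member, 2.06 Å. By bond order is meant the Wiberg bond order in the IAO basis, at B3LYP-D3(BJ)/def2-SVP. The share of its change in bond order that C3-C6 has made at the transition state of the trifluoromethyl member, 53%, and that at the transition state of the methoxy member, 51%, are about the same.

Then comes C7-C8, at the alkene carbon that carries the cyano group. C7-C8 at the transition state of the methoxy member, 2.16 Å, is shorter than that bond at the transition state of the trifluoromethyl member, 2.29 Å, and the share of its change in bond order that C7-C8 has made at the transition state of the methoxy member, 44%, is larger than that at the transition state of the trifluoromethyl member, 36%.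

How do the two new bonds compare within each member? C7-C8 at the transition state of the trifluoromethyl member, 2.29 Å, is longer than C3-C6, 2.00 Å, and at the transition state of the trifluoromethyl member, C7-C8 is less advanced than C3-C6. C7-C8 at the transition state of the methoxy member, 2.16 Å, is longer than C3-C6, 2.06 Å. As for the position along the path, the transition state is central in both members.

Where does the step end? The products are the oxygen-bridged rings `N#C[C@H]1[C@H](C(F)(F)F)[C@H]2O[C@@H]1C=C2Br` and `CO[C@@H]1[C@@H](C#N)[C@@H]2C=C(Br)[C@H]1O2`. The reaction energy in electronic energy between the separate, relaxed molecules of the two sides at ωB97M-V/def2-TZVP//B3LYP-D3(BJ)/def2-SVP in the gas phase for the trifluoromethyl member, -18.1 kcal/mol, is lower than that for the methoxy member, -9.5 kcal/mol.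

And the bond lengths at the transition state, do they go along with the barrier?

In this pair the lower barrier in electronic energy above the separated molecules at ωB97M-V/def2-TZVP//B3LYP-D3(BJ)/def2-SVP in the gas phase goes with the shorter C3-C6 distance at the transition state.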